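The forecaster had the drawing of the step to look at, along with the bonds that change, and not one number from the calculation. The reaction as drawn is `CCC(=O)[C:5](/[CH:2]=[N:1]/C)=[CH:3]/[O:9][C:8](C)=O>>CCC(=O)/[C:5](=[CH:2]/[N:1](C)[C:8](C)=O)[CH:3]=[O:9]`. The step drawn here, read from left to right, is a 1,5-shift of an acyl group from oxygen to nitrogen.

On the left side an acetyl group sits on O9 through its carbonyl carbon C8, and O9 is attached to C3. A carbon-carbon double bond joins C3 to C5. C5 carries the ketone group and also C2, the imine carbon, whose partner N1 bears a methyl group. On the right side the acetyl group sits on N1, and O9 is the oxygen of an aldehyde. N1-C8 forms and O9-C8 breaks. The chain N1, C2, C5, C3, O9 links the two ends of the shift. In the drawing C2-C5 rises to a double bond and C3-O9 rises to a double bond, while N1-C2 drops to a single bond and C5-C3 drops to a single bond.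

The forecaster reasoned that the new bond and the old bond would be made and broken in one motion, with the double bonds of the chain shifting along. It thought that an enol ester with an imine would go over to an amide with a conjugated aldehyde, and it judged that change to be strongly downhill. The imine nitrogen was expected to be a moderate nucleophile and the acetate carbonyl an ordinary electrophile. The forecaster assumed that conjugation with C3, C5 and the ketone carbonyl would make the carbon-oxygen bond cheaper to break. It reasoned that electron density could flow from nitrogen to oxygen through the chain, with no separation of charge needed, but it mistook the direction, which along the chain is from oxygen to nitrogen. The forecaster inferred a figure for the barrier from these points. It pictured C8 close to tetrahedral at the transition state, with N1-C8 partly made and O9-C8 stretched from its ester value. The forecaster judged that the two partial bonds would be nearly balanced. The forecaster concluded from that balance and from the downhill character that the transition state would be central.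

Now the calculation, and the energies come first. The level is B3LYP-D3(BJ)/def2-TZVP//B3LYP-D3(BJ)/def2-SVP in the gas phase and the energies are given in electronic energy, unless something else is named; a barrier is counted from the minimum at the reactant end of the path. The path has a single stage. The step faces a barrier in electronic energy above the minimum at the reactant end of the path at B3LYP-D3(BJ)/def2-TZVP//B3LYP-D3(BJ)/def2-SVP in the gas phase that comes to 5.1 kcal/mol. The blind forecast of 27.0 kcal/mol for the barrier in electronic energy above the minimum at the reactant end of the path at B3LYP-D3(BJ)/def2-TZVP//B3LYP-D3(BJ)/def2-SVP in the gas phase was 21.9 kcal/mol too high. Over the whole step the calculation has a -6.7 kcal/mol reaction energy in electronic energy between the minima at the two ends of the path at B3LYP-D3(BJ)/def2-TZVP//B3LYP-D3(BJ)/def2-SVP in the gas phase.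

Next comes the geometry around C8, the atom that moves. The optimised transition state has N1-C8 at 1.90 Å at the transition state. The forecast of 1.85 Å for N1-C8 was 0.05 Å too short, which counts as a hit. The new bond ends the path as N1-C8 at 1.46 Å at the product end of the path. The leaving oxygen starts out with O9-C8 at 1.40 Å at the reactant end of the path and arrives at O9-C8 at 1.58 Å at the transition state. The forecast of 1.80 Å for O9-C8 was 0.22 Å too long.

Lengths give one view of the saddle point, and bond orders give another. Bond orders are Wiberg bond orders in the IAO basis and charges are IAO charges, at B3LYP-D3(BJ)/def2-SVP. The two drawn bonds stand with N1-C8 with a bond order of 0.42 at the transition state and O9-C8 with a bond order of 0.65. Along the chain, from the nitrogen end, the calculation has N1-C2 with a bond order of 1.72 and C2-C5 with a bond order of 1.15. Next come C5-C3 with a bond order of 1.48 and C3-O9 with a bond order of 1.30.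

What remains is where on the path the saddle point stands. N1-C8 has covered 43% of the way to its product bond order, and O9-C8 has covered 33% of the way to its product bond order. The two forming and breaking bonds have made 38% of their change in bond order on average, with a synchronicity of 0.86 at the transition state. The blind forecast that the transition state would be central does not hold: the transition state is early.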